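`C[C-:1]([N+:5](c1ccncc1)=[CH2:9])[CH:4]=[C:10](C)[CH3:3]`

Swap the group on N5 four ways: what in this hydrogen shift changes along with the barrier? Nothing can be said on that until the reaction itself stands in front of us. Here it is as drawn for the 4-pyridyl member: `C[C-:1]([N+:5](c1ccncc1)=[CH2:9])[CH:4]=[C:10](C)[CH3:3]>>C/[C:1]([N:5](c1ccncc1)[CH3:9])=[CH:4]/[C:10](C)=[CH2:3]`.

What do all four members share? The H3-C3 bond breaks and the H3-C9 bond forms, so H3 passes from the methyl carbon C3 on C10 to the methylene end C9 on N5. The atoms between them run C10, C4, C1, N5 as a chain. Formal charges stand on N5 and C1 in the reactant, and the product has neither. In the drawing, C3-C10 rises to a double bond, C4-C1 rises to a double bond, C10-C4 drops to a single bond and N5-C9 drops to a single bond.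

What differs, and where? The group on N5 differs, and N5 is bonded directly to C9, the carbon that takes up H3. The 3-pyridyl member, `[CH2:9]=[N+:5](c1cccnc1)[C-:1](C)[CH:4]=[C:10](C)[CH3:3]`, carries the same kind of ring as the 4-pyridyl member, with the ring nitrogen at another place relative to the carbon bonded to N5. The methoxymethyl member, `[CH2:9]=[N+:5](COC)[C-:1](C)[CH:4]=[C:10](C)[CH3:3]`, has a chain: N5 is bonded to a methylene carbon that bears the methoxy oxygen. The cyclopropyl member, `[CH2:9]=[N+:5]([C-:1](C)[CH:4]=[C:10](C)[CH3:3])C1CC1`, carries a ring of three carbons. As drawn, the members form two pairs: the two pyridyl members, whose group reaches N5 through a carbon of an unsaturated ring, and the other two, whose group reaches N5 through a saturated carbon.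

Does any of this reach the barrier? A number is worth nothing until its terms are stated. What follows is electronic energy at ωB97M-V/def2-TZVP on geometries from B3LYP-D3(BJ)/def2-SVP in the gas phase, with each barrier counted from the reactant at its lowest located minimum, wherever nothing else is named.

How high, then, is the climb for each member? In rising order of the barrier in electronic energy above the reactant at its lowest located minimum at ωB97M-V/def2-TZVP//B3LYP-D3(BJ)/def2-SVP in the gas phase: the 3-pyridyl member, 7.7 kcal/mol, and the cyclopropyl member, 7.7 kcal/mol, and the 4-pyridyl member, 7.8 kcal/mol, and the methoxymethyl member, 7.8 kcal/mol, about the same. What is the width of that spread? The series spans a range of 0.1 kcal/mol between the lowest and the highest value of the barrier in electronic energy above the reactant at its lowest located minimum at ωB97M-V/def2-TZVP//B3LYP-D3(BJ)/def2-SVP in the gas phase in the series. A sceptic wants a second reading of the same climb. The series also shows a range of 0.3 kcal/mol between the lowest and the highest value of the barrier in electronic energy above the reactant at its lowest located minimum at B3LYP-D3(BJ)/def2-SVP in the gas phase in the series.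

Which other quantity varies from member to member? Start with the energy of the whole step, from reactant to product. In rising order of the reaction energy in electronic energy between the reactant and the product, each at its lowest located minimum at ωB97M-V/def2-TZVP//B3LYP-D3(BJ)/def2-SVP in the gas phase: the 4-pyridyl member, -34.2 kcal/mol; the 3-pyridyl member, -30.9 kcal/mol; the methoxymethyl member, -27.7 kcal/mol, and the cyclopropyl member, -27.5 kcal/mol, about the same.

Next comes the transition state itself, and with it a second convention. Charges are IAO charges and bond orders are Wiberg bond orders in the IAO basis, at B3LYP-D3(BJ)/def2-SVP. How far have the bonds to H3 come there? The transition state is early in all four members. Does the group on N5 shift that position? In the pyridyl pair, the two forming and breaking bonds have made 27% of their change in bond order on average at the transition state of the 4-pyridyl member, and the two forming and breaking bonds have made 28% of their change in bond order on average at the transition state of the 3-pyridyl member. In the other pair, the two forming and breaking bonds have made 29% of their change in bond order on average at the transition state of the methoxymethyl member, and the two forming and breaking bonds have made 30% of their change in bond order on average at the transition state of the cyclopropyl member.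

A percentage is an abstraction, and a distance can be checked against it. The saddle points of the pyridyl pair have an H3-C3 distance of 1.24 Å at the transition state of the 4-pyridyl member and an H3-C3 distance of 1.25 Å at the transition state of the 3-pyridyl member. The other pair answers with an H3-C3 distance of 1.25 Å at the transition state of the methoxymethyl member and an H3-C3 distance of 1.25 Å at the transition state of the cyclopropyl member.

How evenly do the two bonds to H3 change? The calculation finds a synchronicity of 0.98 at the transition state of the 4-pyridyl member and a synchronicity of 0.98 at the transition state of the 3-pyridyl member. The other pair has a synchronicity of 0.98 at the transition state of the methoxymethyl member and a synchronicity of 0.98 at the transition state of the cyclopropyl member. Bond by bond, at the transition state of the 4-pyridyl member, H3-C3 and H3-C9 are about equally far along. H3-C3 and H3-C9 are about equally far along at the transition state of the cyclopropyl member.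

The charge remains to be asked about. What does C3, the carbon that gives up H3, carry at the transition state? For the pyridyl pair the optimised structures have -0.38 e on C3 at the transition state of the 4-pyridyl member and -0.38 e on C3 at the transition state of the 3-pyridyl member. For the other pair they have -0.39 e on C3 at the transition state of the methoxymethyl member and -0.38 e on C3 at the transition state of the cyclopropyl member.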